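`COC[C:7]1=[CH:3][CH2:9][N:6]=[N:8][C@@H:1]1c1ccccc1`

A phenyl group sits on C1 and a methoxymethyl group on its ring neighbour C7, and C9 is a methylene carbon, in the step `COC[C:7]1=[CH:3][CH2:9][N:6]=[N:8][C@@H:1]1c1ccccc1>>COC/[C:7]([CH:3]=[CH2:9])=[CH:1]/c1ccccc1.[N:6]#[N:8]`. C3 carries one hydrogen and is doubly bonded to C7. N6 and N8 are doubly bonded to each other and stand between C9 and C1 in the six-membered ring.

Which bonds change? C9-N6 and C1-N8 break, and the two nitrogen atoms leave as dinitrogen. C9-C3 rises to a double bond, C7-C1 rises to a double bond, N6-N8 rises to a triple bond, and C3-C7 drops to a single bond.

The step drawn here, read from left to right, is a retro-Diels-Alder loss of dinitrogen from a 3,6-dihydropyridazine to a diene.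

On which geometries do the energies rest? The saddle point and the minima on both sides were optimised at B3LYP-D3(BJ)/def2-SVP, and each other level is a single point on those geometries. That leaves three questions. How high is the barrier at each level, how much energy lies between the two sides, and how far do the single points stand from the geometry's own level?

Take the barrier. For all that comes, barriers are counted from the reactant at its lowest located minimum; unless something else is named they are given in electronic energy, in the gas phase, at B3LYP-D3(BJ)/def2-SVP. The calculation arrives at a barrier in electronic energy above the reactant at its lowest located minimum at B3LYP-D3(BJ)/def2-SVP in the gas phase that comes to 9.2 kcal/mol. One single point returns a barrier in electronic energy above the reactant at its lowest located minimum at B3LYP/6-31G(d)//B3LYP-D3(BJ)/def2-SVP in the gas phase that comes to 8.3 kcal/mol. The other single point delivers a barrier in electronic energy above the reactant at its lowest located minimum at ωB97X-D/6-311+G(d,p)//B3LYP-D3(BJ)/def2-SVP in the gas phase that comes to 14.0 kcal/mol.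

Now the two sides of the step. The optimised structures give a reaction energy of -32.9 kcal/mol in electronic energy between the separate, relaxed molecules of the two sides at B3LYP-D3(BJ)/def2-SVP in the gas phase. The first single point brings a reaction energy of -37.9 kcal/mol in electronic energy between the separate, relaxed molecules of the two sides at B3LYP/6-31G(d)//B3LYP-D3(BJ)/def2-SVP in the gas phase. The second single point brings a reaction energy of -34.2 kcal/mol in electronic energy between the separate, relaxed molecules of the two sides at ωB97X-D/6-311+G(d,p)//B3LYP-D3(BJ)/def2-SVP in the gas phase.

What separates the barriers, level by level? In the calculation, going from B3LYP-D3(BJ)/def2-SVP to B3LYP/6-31G(d)//B3LYP-D3(BJ)/def2-SVP, in electronic energy in the gas phase, moves the barrier, counted from the reactant at its lowest located minimum, by 0.9 kcal/mol, which counts as about the same. For the remaining level, going from B3LYP-D3(BJ)/def2-SVP to ωB97X-D/6-311+G(d,p)//B3LYP-D3(BJ)/def2-SVP, in electronic energy in the gas phase, raises the barrier, counted from the reactant at its lowest located minimum, by 4.7 kcal/mol.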